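What sits on the reacting atoms of `[N-:1]=[N+:7]=[O:6].Fc1ccccc1C[C:8]#[CH:9]>>Fc1ccccc1C[c:8]1[n:1][n:7][o:6][cH:9]1`? C9 carries a hydrogen and nothing else. C8 carries a methylene arm, and that arm leads to a phenyl ring with a fluorine on the carbon next to the point of attachment. The other partner has no substituents: N1 is the terminal nitrogen with the negative formal charge, N7 the central nitrogen with the positive one, and O6 the oxygen at the other end. As drawn, from left to right, this step is a 1,3-dipolar cycloaddition of nitrous oxide to an alkyne. Two bonds form: O6-C9 and N1-C8. The product is a ring of five atoms.

What should such a pair cost? The forecaster reasoned that this dipole was strongly bound, with a large gap between its frontier orbitals. It reasoned that bending the dipole to begin bonding at both ends would take considerable energy. The forecaster judged the alkyne unactivated. It reasoned that the saturated carbon of the arm would leave the frontier orbitals of the alkyne nearly untouched. And what should the step release? The forecaster reasoned that a strong triple bond and the cumulated bonds of the dipole would be traded for two new single bonds and a ring. It expected the weak nitrogen-oxygen bond of that ring and the unusual stability of the dipole to hold the release back.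

Before any number can be trusted, we have to know what it counts. Here the level is ωB97M-V/def2-TZVP//B3LYP-D3(BJ)/def2-SVP in the gas phase, energies are told in electronic energy and a barrier is measured from the complex of the two partners, save where something else is named. The saddle point of this step stands at a 31.3 kcal/mol barrier above the complex of the two partners, in electronic energy at ωB97M-V/def2-TZVP//B3LYP-D3(BJ)/def2-SVP in the gas phase. The blind forecast of 29.0 kcal/mol for the barrier in electronic energy above the complex of the two partners at ωB97M-V/def2-TZVP//B3LYP-D3(BJ)/def2-SVP in the gas phase turned out 2.3 kcal/mol too low.

Does that figure survive a change in the kind of energy? The first correction brings a 31.3 kcal/mol barrier above the complex of the two partners, in electronic energy with zero-point energy at ωB97M-V/def2-TZVP//B3LYP-D3(BJ)/def2-SVP in the gas phase. Next comes a 30.3 kcal/mol barrier above the complex of the two partners, in enthalpy at ωB97M-V/def2-TZVP//B3LYP-D3(BJ)/def2-SVP in the gas phase. What enters a rate constant is the cost of reaching the saddle point with thermal motion counted in. The calculation places it at a 33.6 kcal/mol barrier above the complex of the two partners, in free energy (harmonic, 1 atm) at ωB97M-V/def2-TZVP//B3LYP-D3(BJ)/def2-SVP in the gas phase. On the geometry's own footing, the barrier, counted from the complex of the two partners, rises by 2.3 kcal/mol when free energy (harmonic, 1 atm) takes the place of electronic energy at B3LYP-D3(BJ)/def2-SVP in the gas phase. What do the low modes do? Their treatment yields a 32.8 kcal/mol barrier above the complex of the two partners, in free energy (low modes after Grimme, 1 atm) at ωB97M-V/def2-TZVP//B3LYP-D3(BJ)/def2-SVP in the gas phase. And the standard state? The two remaining figures are a 33.6 kcal/mol barrier above the complex of the two partners, in free energy (harmonic, 1 M) at ωB97M-V/def2-TZVP//B3LYP-D3(BJ)/def2-SVP in the gas phase and a 32.8 kcal/mol barrier above the complex of the two partners, in free energy (low modes after Grimme, 1 M) at ωB97M-V/def2-TZVP//B3LYP-D3(BJ)/def2-SVP in the gas phase.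

Is the figure tied to one functional and basis set? Keep the same geometries and ask again. With the saddle point and the minima on both sides kept as optimised at B3LYP-D3(BJ)/def2-SVP, the barrier in electronic energy above the complex of the two partners in the gas phase comes to 27.4 kcal/mol at B3LYP-D3(BJ)/def2-SVP, 26.3 kcal/mol at B3LYP/6-31G(d), 29.1 kcal/mol at B3LYP-D3(BJ)/def2-TZVP, 32.5 kcal/mol at M06-2X/6-311+G(d,p) and 31.3 kcal/mol at ωB97M-V/def2-TZVP. Taken one at a time, with B3LYP-D3(BJ)/def2-SVP as the reference, B3LYP/6-31G(d)//B3LYP-D3(BJ)/def2-SVP gives a barrier, counted from the complex of the two partners, that is 1.1 kcal/mol lower, in electronic energy in the gas phase. Next, with B3LYP-D3(BJ)/def2-SVP as the reference, B3LYP-D3(BJ)/def2-TZVP//B3LYP-D3(BJ)/def2-SVP gives a barrier, counted from the complex of the two partners, that is 1.7 kcal/mol higher, in electronic energy in the gas phase. Finally, with B3LYP-D3(BJ)/def2-SVP as the reference, M06-2X/6-311+G(d,p)//B3LYP-D3(BJ)/def2-SVP gives a barrier, counted from the complex of the two partners, that is 5.1 kcal/mol higher, in electronic energy in the gas phase.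

What of a surrounding continuum? For acetonitrile, going from the gas phase to a conductor-like polarizable continuum model of acetonitrile at B3LYP-D3(BJ)/def2-SVP, in electronic energy, moves the barrier, counted from the complex of the two partners, by 0.5 kcal/mol: the two values count as about the same. Again for acetonitrile, going from the gas phase to the SMD (solvation model based on density) continuum model of acetonitrile at B3LYP-D3(BJ)/def2-SVP, in electronic energy, moves the barrier, counted from the complex of the two partners, by 0.2 kcal/mol: the two values count as about the same. For toluene, going from the gas phase to a conductor-like polarizable continuum model of toluene at B3LYP-D3(BJ)/def2-SVP, in electronic energy, moves the barrier, counted from the complex of the two partners, by 0.3 kcal/mol: the two values count as about the same. With its second model, going from the gas phase to the SMD (solvation model based on density) continuum model of toluene at B3LYP-D3(BJ)/def2-SVP, in electronic energy, moves the barrier, counted from the complex of the two partners, by 0.1 kcal/mol: the two values count as about the same.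

Where does the step lead? The path closes with a reaction energy of -41.3 kcal/mol between the minima at the two ends of the path, in electronic energy at B3LYP-D3(BJ)/def2-SVP in the gas phase. The calculation ends on a reaction energy of -43.3 kcal/mol between the minima at the two ends of the path, in electronic energy at ωB97M-V/def2-TZVP//B3LYP-D3(BJ)/def2-SVP in the gas phase. The blind forecast of -18.0 kcal/mol for the reaction energy in electronic energy between the minima at the two ends of the path at ωB97M-V/def2-TZVP//B3LYP-D3(BJ)/def2-SVP in the gas phase turned out 25.3 kcal/mol too high.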